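Bonds made and broken in `N#C[C:6]1=[C:7](C#N)[C@@H:9]2[CH2:5][CH2:2][C@H:11]1[CH:4]=[C:8]2c1c(F)c(F)c(F)c(F)c1F>>N#C[c:6]1[c:7](C#N)[cH:9][c:8](-c2c(F)c(F)c(F)c(F)c2F)[cH:4][cH:11]1.[CH2:5]=[CH2:2]`: C9-C5 and C11-C2 break, and no pair of atoms that stood apart gets a new bond. The reactant is a single molecule, built on a six-membered carbon ring of C6, C7, C9, C8, C4 and C11. A two-carbon link runs across that ring: C5 hangs on C9, C2 hangs on C11, and C5 and C2 are joined to each other as two methylene groups. The ring has two bonds drawn double, C7-C6 and C4-C8. C6 and C7 each carry a cyano group. C8 carries a pentafluorophenyl group, and C4 carries one hydrogen. C9 and C11 each bear one hydrogen. Going round from C9, its ring neighbours are C7, with a cyano group, and C8, with the pentafluorophenyl group. C11 has C6, with a cyano group, and C4, with its hydrogen. The two link carbons leave as ethylene, a second molecule, in which C2-C5 rises to a double bond. What is new in the other product is a benzene ring on the six ring carbons, with C9 and C11 now bearing only their hydrogen and their two ring neighbours.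

34 reactions that we have computed ourselves make up a card (a summary in numbers, counted over reactions of one class) of this reaction's class: each is, as drawn, a retro-Diels-Alder loss of an alkene from a bicyclooctadiene to an arene; these reactions all start from a bicyclooctadiene with cyano groups on both carbons of one double bond and a group on the other double bond. Electronic energies throughout, at ωB97M-V/def2-TZVP//B3LYP-D3(BJ)/def2-SVP in the gas phase; barriers are measured from the minimum at the reactant end of the path. The card's barriers have a median of 36.8 kcal/mol; eight of ten lie between 36.2 kcal/mol and 37.2 kcal/mol. The card's test on itself: each member is left out in turn and given the median of the others; the mean absolute error is 0.4 kcal/mol, and 100% of the estimates lie within two kcal/mol. Made without this reaction, the estimate is 36.8 kcal/mol. Calculated, this reaction's barrier is 36.9 kcal/mol. Against the card's middle eight tenths this barrier lies inside the span. The estimate stands 0.1 kcal/mol too low, which is smaller than the 0.4 kcal/mol that the card errs by on the mean. The card tells the two breaking bonds by their length: in each of its reactions the shorter one and the longer one; at the saddle point, the card has the shorter breaking bond (C9-C5 here) between 2.08 Å and 2.11 Å in eight of ten reactions and estimates 2.10 Å; calculated: 2.10 Å; the card has the longer breaking bond (C11-C2 here) between 2.12 Å and 2.16 Å in eight of ten reactions and estimates 2.13 Å; calculated: 2.14 Å.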